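What does anyone mean by "the barrier" of this step, when one saddle point can be quoted as several numbers?

Start with the bonds in `CO[C:3](=[CH2:8])[O:1][CH2:6][C:5](c1cc(F)cc(F)c1)=[CH2:7]>>CO[C:3]([CH2:8][CH2:7][C:5](c1cc(F)cc(F)c1)=[CH2:6])=[O:1]`: C8-C7 has to form and O1-C6 has to break. Now read the left side atom by atom. O1 links C3 to C6. C3 carries the methoxy group and is double-bonded to C8. C6 is bonded to C5, which carries the difluorophenyl ring and is double-bonded to C7. On the right side, C3-O1 rises to a double bond and C8-C3 drops to a single bond. In the same step, C6-C5 rises to a double bond and C5-C7 drops to a single bond. O1, C3, C8, C7, C5 and C6 make up a ring of six atoms at the saddle point, and the calculation has that ring in a boat form.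

The step drawn here, read from left to right, is a Claisen-type [3,3]-sigmatropic rearrangement of an allyl vinyl or allyl aryl ether, sulfide or amine.

That leaves a few questions. How high is the saddle point above the reactant? In which kind of energy is that height counted? What becomes of the number when the kind of energy, the level or the medium changes?

We need a convention before any number: energies are given in electronic energy at ωB97M-V/def2-TZVP//B3LYP-D3(BJ)/def2-SVP in the gas phase, unless something else is named, and a barrier is counted from the reactant at its lowest located minimum. On that footing, the step has a barrier in electronic energy above the reactant at its lowest located minimum at ωB97M-V/def2-TZVP//B3LYP-D3(BJ)/def2-SVP in the gas phase that comes to 27.2 kcal/mol. That is our starting number, and the other kinds of energy are built on it one at a time.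

With the zero-point energy included, the step has a barrier in electronic energy with zero-point energy above the reactant at its lowest located minimum at ωB97M-V/def2-TZVP//B3LYP-D3(BJ)/def2-SVP in the gas phase that comes to 25.9 kcal/mol. The enthalpy of activation is the difference in enthalpy between the saddle point and the reactant, which means the electronic energy difference plus the zero-point and thermal terms. For this step, the calculation arrives at a barrier in enthalpy above the reactant at its lowest located minimum at ωB97M-V/def2-TZVP//B3LYP-D3(BJ)/def2-SVP in the gas phase that comes to 25.6 kcal/mol. The next stop is the free energy, where the step has a barrier in free energy (harmonic, 1 atm) above the reactant at its lowest located minimum at ωB97M-V/def2-TZVP//B3LYP-D3(BJ)/def2-SVP in the gas phase that comes to 26.7 kcal/mol. Then come the low modes, and their treatment gives a barrier in free energy (low modes after Grimme, 1 atm) above the reactant at its lowest located minimum at ωB97M-V/def2-TZVP//B3LYP-D3(BJ)/def2-SVP in the gas phase that comes to 26.3 kcal/mol. The standard state is the last choice here, and changing it gives a barrier in free energy (harmonic, 1 M) above the reactant at its lowest located minimum at ωB97M-V/def2-TZVP//B3LYP-D3(BJ)/def2-SVP in the gas phase that comes to 26.7 kcal/mol. With both choices made, the step has a barrier in free energy (low modes after Grimme, 1 M) above the reactant at its lowest located minimum at ωB97M-V/def2-TZVP//B3LYP-D3(BJ)/def2-SVP in the gas phase that comes to 26.3 kcal/mol.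

Now keep the geometries and change the method. With the saddle point and the minima on both sides kept as optimised at B3LYP-D3(BJ)/def2-SVP, the barrier in electronic energy above the reactant at its lowest located minimum in the gas phase comes to 22.1 kcal/mol at B3LYP-D3(BJ)/def2-SVP, 23.6 kcal/mol at B3LYP/6-31G(d), 27.9 kcal/mol at M06-2X/6-31G(d), 23.2 kcal/mol at PBE0-D3(BJ)/def2-SVP and 27.2 kcal/mol at ωB97M-V/def2-TZVP. Taken one at a time, set against B3LYP-D3(BJ)/def2-SVP, B3LYP/6-31G(d)//B3LYP-D3(BJ)/def2-SVP raises the barrier, counted from the reactant at its lowest located minimum, by 1.5 kcal/mol, both in electronic energy in the gas phase. In the same way, set against B3LYP-D3(BJ)/def2-SVP, M06-2X/6-31G(d)//B3LYP-D3(BJ)/def2-SVP raises the barrier, counted from the reactant at its lowest located minimum, by 5.8 kcal/mol, both in electronic energy in the gas phase. Likewise, set against B3LYP-D3(BJ)/def2-SVP, PBE0-D3(BJ)/def2-SVP//B3LYP-D3(BJ)/def2-SVP raises the barrier, counted from the reactant at its lowest located minimum, by 1.1 kcal/mol, both in electronic energy in the gas phase.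

The medium comes last, with two solvents and two models of each. Going from the gas phase to a conductor-like polarizable continuum model of toluene at B3LYP-D3(BJ)/def2-SVP, in electronic energy, moves the barrier, counted from the reactant at its lowest located minimum, by 0.3 kcal/mol, which counts as about the same. With the second model, going from the gas phase to the SMD (solvation model based on density) continuum model of toluene at B3LYP-D3(BJ)/def2-SVP, in electronic energy, moves the barrier, counted from the reactant at its lowest located minimum, by 0.4 kcal/mol, which counts as about the same. Turning to the other solvent, going from the gas phase to a conductor-like polarizable continuum model of acetonitrile at B3LYP-D3(BJ)/def2-SVP, in electronic energy, moves the barrier, counted from the reactant at its lowest located minimum, by 0.5 kcal/mol, which counts as about the same. There, the second model tells us that going from the gas phase to the SMD (solvation model based on density) continuum model of acetonitrile at B3LYP-D3(BJ)/def2-SVP, in electronic energy, moves the barrier, counted from the reactant at its lowest located minimum, by 0.7 kcal/mol, which counts as about the same.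

Where does all this lead? The step ends in `C=C(CCC(=O)OC)c1cc(F)cc(F)c1`. The step has a reaction energy in electronic energy between the minima at the two ends of the path at B3LYP-D3(BJ)/def2-SVP in the gas phase that comes to -37.1 kcal/mol. It also has a reaction energy in electronic energy between the minima at the two ends of the path at ωB97M-V/def2-TZVP//B3LYP-D3(BJ)/def2-SVP in the gas phase that comes to -37.3 kcal/mol.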